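`CCC[C:7]#[N+:6][S-:3].CS[CH:4]=[CH2:8]>>CCC[C:7]1=[N:6][S:3][CH2:8][C@@H:4]1SC`

`CCC[C:7]#[N+:6][S-:3].COC[CH:4]=[CH2:8]>>CCC[C:7]1=[N:6][S:3][CH2:8][C@@H:4]1COC`

Each of the two reactions drawn here, read from left to right, is a 1,3-dipolar cycloaddition of a nitrile sulfide to an alkene.

The methylthio member and the methoxymethyl member differ in one group, and it sits on C4 of the alkene. In the methylthio member the sulfur of that group is bonded straight to C4; in the methoxymethyl member a methylene carbon stands between C4 and the oxygen. C4 is itself a reacting atom, one that gains a bond. The other partner is the same in both reactions: a nitrile sulfide with a propyl chain on C7, drawn with a triple bond C7-N6, a positive charge on N6 and a negative charge on S3. Each alkene has C8 as its unsubstituted methylene end, doubly bonded to C4. In both reactions two bonds form, C7-C4 and S3-C8. No bond is drawn as breaking: C4-C8 drops to a single bond, and C7-N6 is drawn as a double bond in the product. Each product is a neutral five-membered ring of one sulfur, one nitrogen and three carbons. The propyl chain stays on C7, and the changed group stays on C4, now a ring atom next to C7.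

At 1.0 kcal/mol or less a gap counts as too close to call; one set of geometries, from B3LYP-D3(BJ)/def2-SVP, serves both kinds of energy, and the harmonic frequencies come from there too; the two barriers have one kind of zero: the separated molecules; the level B3LYP-D3(BJ)/def2-SVP and the gas phase hold for every barrier here; 298.15 K and 1 atm, ideal gas, are the conditions of the free energies; the free energy, unlike the electronic energy, counts that two separate molecules give up free motion to reach one saddle point. In electronic energy the calculation gives 5.6 kcal/mol for the methylthio member and 4.2 kcal/mol for the methoxymethyl member, a gap of 1.4 kcal/mol with the methoxymethyl member as the lower. In free energy the barrier is 19.1 kcal/mol for the methylthio member and 17.4 kcal/mol for the methoxymethyl member: the methoxymethyl member has the lower one, by 1.7 kcal/mol. Between electronic energy and free energy the two barriers move by +13.5 kcal/mol (the methylthio member) and +13.2 kcal/mol (the methoxymethyl member); the gap, the methoxymethyl member's barrier less the methylthio member's, goes from -1.4 kcal/mol to -1.7 kcal/mol: a move of 0.3 kcal/mol. With 522 pairs of 364 reactions of this class counted, the same change of the kind of energy moves a barrier by 13.0 kcal/mol in the median and a pair's gap by 0.5 kcal/mol, sizes without sign; eight of ten gaps move by 1.0 kcal/mol or less; of the 284 pairs whose gap is called in electronic energy, the order is kept in free energy by 229, turned round by 1 and too close to call for 54; the count holds this pair too. For a further pair of this class, what the gap is in electronic energy serves as the estimate in free energy, and 1.0 kcal/mol is what eight of ten keep within; against a gap's 0.5 kcal/mol, a barrier's own median move is 13.0 kcal/mol: twice as much or more; none of these numbers says how accurate the harmonic treatment is. With 0.3 kcal/mol, the move of this pair's gap lies within the 1.0 kcal/mol that eight of ten keep; the pair's order holds: the methoxymethyl member has the lower barrier in electronic energy and in free energy.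

How often such an estimate holds was counted on some computed cases of the class; for further cases it may hold less often.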